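Student: When a paper quotes a barrier for this loss of carbon dioxide, how far does the number depend on the level it was computed at?

Tutor: Start with the molecule as drawn, `O=[C:2]1[CH2:7][C:9](c2ccco2)=[CH:3][CH2:5][O:4]1`. It is a six-membered lactone. The ring oxygen O4 is bonded to the carbonyl carbon C2 on one side and to the methylene carbon C5 on the other. C2 carries the methylene carbon C7, and C7 leads on to C9, which bears the furyl group and is double-bonded to C3. C3 is joined to C5, and that closes the ring. The furyl group therefore sits directly on a reacting atom, while the carbonyl oxygen sits on C2.

Now look at the products, `O=[C:2]=[O:4]` and `c1coc([C:9](=[CH2:7])[CH:3]=[CH2:5])c1`. For carbon dioxide to leave, C7-C2 breaks and C5-O4 breaks. What remains of the carbon chain is redrawn around these cuts: C7-C9 rises to a double bond, C3-C5 rises to a double bond, and C9-C3 drops to a single bond. O4-C2 rises to a double bond in the departing molecule. The furyl group stays on C9 throughout and ends up on an inner carbon of the diene.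

The saddle point and the minima on both sides were optimised at B3LYP-D3(BJ)/def2-SVP. Each of the other levels is a single point on those structures. Two questions are open. What does going to each other level do to the barrier? And how high is the barrier at each of them?

Before any energy, the convention: unless something else is named, an energy here is an electronic energy at B3LYP-D3(BJ)/def2-SVP in the gas phase, and a barrier is counted from the reactant at its lowest located minimum.

The shifts come next, one level at a time. For the Minnesota level, going from B3LYP-D3(BJ)/def2-SVP to M06-2X/6-311+G(d,p)//B3LYP-D3(BJ)/def2-SVP, in electronic energy in the gas phase, raises the barrier, counted from the reactant at its lowest located minimum, by 6.5 kcal/mol. Staying with the basis set of the geometry, going from B3LYP-D3(BJ)/def2-SVP to PBE0-D3(BJ)/def2-SVP//B3LYP-D3(BJ)/def2-SVP, in electronic energy in the gas phase, raises the barrier, counted from the reactant at its lowest located minimum, by 5.5 kcal/mol. With the range-separated level, going from B3LYP-D3(BJ)/def2-SVP to ωB97X-D/def2-TZVP//B3LYP-D3(BJ)/def2-SVP, in electronic energy in the gas phase, raises the barrier, counted from the reactant at its lowest located minimum, by 5.1 kcal/mol.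

With the shifts in hand, here are the barriers themselves, in the same order of levels: the barrier in electronic energy above the reactant at its lowest located minimum in the gas phase, always with the saddle point and the minima on both sides as optimised at B3LYP-D3(BJ)/def2-SVP, comes to 37.2 kcal/mol at B3LYP-D3(BJ)/def2-SVP, 43.7 kcal/mol at M06-2X/6-311+G(d,p), 42.7 kcal/mol at PBE0-D3(BJ)/def2-SVP and 42.4 kcal/mol at ωB97X-D/def2-TZVP.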